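`COC(=O)[C:2]#[N+:7][S-:6].CC(C)C(=O)[CH:8]=[CH2:1]`

Two bonds have to be made in this step, C2-C1 and S6-C8, and no bond breaks. Write the reaction down and keep its labels in view: `COC(=O)[C:2]#[N+:7][S-:6].CC(C)C(=O)[CH:8]=[CH2:1]>>COC(=O)[C:2]1=[N:7][S:6][C@@H:8](C(=O)C(C)C)[CH2:1]1`.

Read the left side with me. In the sulfur-bearing molecule, C2 carries the ester group and is triple-bonded to N7. N7 carries a formal positive charge, and S6, bonded to N7, carries a formal negative charge. So you have a chain of three atoms, C2, N7 and S6, with C2 at one end and S6 at the other. In the other molecule, C8 and C1 make up the carbon-carbon double bond: C8 carries the ketone group, and C1 is the methylene end.

Now the right side. C2 is bonded to C1 and S6 is bonded to C8, so the chain of three atoms and the two alkene carbons are joined at both ends. The product as drawn holds a five-membered ring. And the old multiple bonds? C1-C8 drops to a single bond. C2-N7, drawn as a triple bond on the left, is drawn as a double bond on the right. The formal charges on N7 and S6 are gone from the drawing.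

The step drawn here, read from left to right, is a 1,3-dipolar cycloaddition of a nitrile sulfide to an alkene.

What do you want to know? How high is the barrier, and where along the path does the transition state lie? How many stages does the path have? Do the two new bonds change together, or one after the other? And what is the reaction energy?

Two conventions come first. Unless something else is named, an energy here is an electronic energy at B3LYP-D3(BJ)/def2-SVP in the gas phase, and a barrier is counted from the complex of the two partners. By bond order is meant the Wiberg bond order in the IAO basis, by charge the IAO charge.

Take a point on the climb and put your eye on two distances, the one between C2 and C1 and the one between S6 and C8, each with its bond order beside it. 25% into the stretch of the path in which the bonds change, the electronic energy at B3LYP-D3(BJ)/def2-SVP in the gas phase stands at 7.1 kcal/mol above the complex of the two partners; C2-C1 is 2.30 Å long (bond order 0.22), S6-C8 is 2.95 Å long (0.14).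

Where, then, is the top? The transition state lies at 28% of the stretch of the path in which the bonds change. How do you class that position? Judged by how far the bond changes have come, the transition state is early.

How high is it? In the calculation the climb comes out as a barrier in electronic energy above the complex of the two partners at B3LYP-D3(BJ)/def2-SVP in the gas phase that comes to 7.1 kcal/mol. Beside it stands a barrier in electronic energy above the complex of the two partners at ωB97M-V/def2-TZVP//B3LYP-D3(BJ)/def2-SVP in the gas phase that comes to 9.9 kcal/mol.

Does the path have more than one stage? The path runs in one stage.

Now the two new bonds: together, or one after the other? C2-C1 reaches half of its change at 42% of the stretch of the path in which the bonds change, and S6-C8 reaches half of its change at 55% of that stretch.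

Go on past the transition state and look again at the same two pairs of atoms, with the same two distances and bond orders. 75% into the stretch of the path in which the bonds change, the electronic energy at B3LYP-D3(BJ)/def2-SVP in the gas phase stands at 18.0 kcal/mol below the complex of the two partners; C2-C1 is 1.57 Å long (bond order 0.93), S6-C8 is 2.47 Å long (0.63). The point at 75% of that stretch is not the path's end: its energy stands 20.4 kcal/mol above the minimum at the product end of the path. The calculation gives a reaction energy in electronic energy between the minima at the two ends of the path at B3LYP-D3(BJ)/def2-SVP in the gas phase that comes to -38.4 kcal/mol. This step's reaction energy is better taken from ωB97M-V/def2-TZVP, which on the same geometries gives -49.6 kcal/mol.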